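What groups sit on or next to the reacting atoms in `[CH:5]#[N+:6][CH2-:9].CC(=O)N[C:8](C)=[CH2:1]>>CC(=O)N[C@@:8]1(C)[CH2:9][N:6]=[CH:5][CH2:1]1`? Take the ylide `[CH:5]#[N+:6][CH2-:9]` on its own. Its chain has three heavy atoms and carries hydrogens alone. C5 bears one hydrogen and a triple bond to N6. N6 bears the formal positive charge. C9 is a methylene end with the formal negative charge.

And the alkene `CC(=O)N[C:8](C)=[CH2:1]`? Its C1 is a methylene end with two hydrogens. The other alkene carbon, C8, bears two groups: a methyl group and the nitrogen of an acetamido group. That nitrogen carries one hydrogen and an acetyl group, so the carbonyl carbon stands two bonds from C8. The two alkene ends therefore differ as drawn: C1 bears hydrogens alone, and C8 bears a carbon group and a nitrogen group.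

As drawn, from left to right, this step is a 1,3-dipolar cycloaddition of a nitrile ylide to an alkene.

Which atoms become joined? The labels on the two sides of the arrow settle this. C5-C1 forms, with the CH end of the ylide meeting the methylene end of the alkene. C9-C8 forms, with the other end of the ylide meeting the substituted alkene carbon. Two bonds form, both between carbon atoms. C1-C8 drops to a single bond. N6 and C9 are joined on both sides of the arrow.

What does the product look like? The atoms C8, C9, N6, C5 and C1 make a five-membered ring, in that order around it. N6 and C5 are joined by a double bond in this ring, so the product `CC(=O)N[C@@:8]1(C)[CH2:9][N:6]=[CH:5][CH2:1]1` is a cyclic imine. The formal charges of the ylide are gone, and the product is drawn neutral.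

What has become of the substituted carbon? C8 now has four neighbours: the methyl carbon, the acetamido nitrogen, C1 and C9. These four are different, so C8 is a stereocentre, and the product is drawn with one configuration at it.

Does any hydrogen move? The count says otherwise. C5 bears one hydrogen on both sides, C1 and C9 bear two each, and the acetamido nitrogen bears one. The methyl group and the acetamido group stand on C8 throughout. Each of these hydrogens stands on the same atom in the product as in the reactants.

At B3LYP-D3(BJ)/def2-SVP in the gas phase: electronic energies, counted from the complex of the two partners; a bond's progress is the share made of its change in Wiberg bond order between the path's two ends. This step's barrier is 16.1 kcal/mol and its reaction energy -56.8 kcal/mol. At the saddle point C5-C1 measures 2.34 Å (bond order 0.29) and C9-C8 measures 2.50 Å (bond order 0.24). There the two forming bonds have come 26% of their way on the mean; in its class, 166 steps computed alike, the median is 23% and eight of ten lie between 17% and 27%: this step lies at the upper edge of that span, within a point of its end. Halved at the median of their reaction energies, -61.9 kcal/mol, these steps show a median of 22% at the saddle points of the more downhill half and of 24% in the other half: in this class the bonds have come less far at the saddle points of the more downhill steps; this step is of the less downhill half. Its class beside two others computed alike, in the order of their median reaction energies; each gives that median and the median of how far the bonds have come at the saddle points: this step's class, 166 steps: -61.9 kcal/mol, 23%; a transfer of two hydrogens from formic acid to an imine, drawn as one step, 37 steps: -17.3 kcal/mol, 50%; a retro-Diels-Alder loss of an alkyne from a 7-oxanorbornadiene to a furan, 90 steps: +11.2 kcal/mol, 60%. Eight of ten or more of the steps of this step's class keep within 6 points of its median; allow for as much on a next step of the class; less far the more downhill that next step is. For steps of this kind the more reliable ωB97M-V/def2-TZVP puts the reaction energy about 8 kcal/mol lower than B3LYP-D3(BJ)/def2-SVP does, which would make it about -65 kcal/mol for this step. At ωB97M-V/def2-TZVP the median reaction energy for this step's class would be about -70 kcal/mol in place of -61.9 kcal/mol.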